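What sits on the atoms that react? The reaction as drawn is `C[C:1](=[O:5])[CH:4]=[C:3]=[O:9].Br[C:7]#[CH:6]>>C[c:1]1[o:5][c:7](Br)[cH:6][c:3](=[O:9])[cH:4]1`. In `C[C:1](=[O:5])[CH:4]=[C:3]=[O:9]`, C1 carries a methyl group and the carbonyl oxygen O5, and C4 bears one hydrogen between C1 and the ketene carbon C3, which holds O9. In `[CH:6]#[C:7]Br`, C7 carries the bromine and C6 carries one hydrogen. The step drawn here, read from left to right, is a [4+2] cycloaddition of an alpha-oxoketene with an alkyne to a 4H-pyran-4-one. Two bonds form, O5-C7 and C3-C6. The product `C[c:1]1[cH:4][c:3](=[O:9])[cH:6][c:7](Br)[o:5]1` has a six-membered ring. In the drawing of the product, C1-C4 rises to a double bond, while O5-C1 and C4-C3 drop to single bonds and C6-C7 drops from a triple to a double bond.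

What could be foreseen from the structures alone? The forecaster reasoned that an alkyne would be a poorer ring-closing partner than an alkene. The forecaster assumed that the bromine would activate this alkyne only weakly. The forecaster argued that the ketene partner would also need an s-cis arrangement. These demands should show in the barrier above the separated molecules. For the reaction energy, the forecaster expected a negative value. A ketene and a triple bond would give way to two new sigma bonds and a conjugated ring.

Before any height can be quoted, its terms need fixing: barriers are counted from the separated molecules; unless something else is named they are given in electronic energy, in the gas phase, at ωB97M-V/def2-TZVP//B3LYP-D3(BJ)/def2-SVP. What, then, is the height of the saddle point? The calculation finds a 23.6 kcal/mol barrier in electronic energy above the separated molecules at ωB97M-V/def2-TZVP//B3LYP-D3(BJ)/def2-SVP in the gas phase. The blind forecast of 24.0 kcal/mol for the barrier in electronic energy above the separated molecules at ωB97M-V/def2-TZVP//B3LYP-D3(BJ)/def2-SVP in the gas phase was 0.4 kcal/mol too high, which counts as a hit.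

Is that one number all there is to ask about? It belongs to one kind of energy among several. With zero-point energy, the calculation reaches a 24.1 kcal/mol barrier in electronic energy with zero-point energy above the separated molecules at ωB97M-V/def2-TZVP//B3LYP-D3(BJ)/def2-SVP in the gas phase. Enthalpy comes next, with a 23.6 kcal/mol barrier in enthalpy above the separated molecules at ωB97M-V/def2-TZVP//B3LYP-D3(BJ)/def2-SVP in the gas phase. For free energy the saddle point carries a 34.8 kcal/mol barrier in free energy (harmonic, 1 atm) above the separated molecules at ωB97M-V/def2-TZVP//B3LYP-D3(BJ)/def2-SVP in the gas phase. A separate treatment of the low modes yields a 35.5 kcal/mol barrier in free energy (low modes after Grimme, 1 atm) above the separated molecules at ωB97M-V/def2-TZVP//B3LYP-D3(BJ)/def2-SVP in the gas phase. The standard state names the reference at which a free energy is counted: a fixed pressure for a gas, a fixed concentration for a dissolved species. On the other footing, the harmonic count shows a 32.9 kcal/mol barrier in free energy (harmonic, 1 M) above the separated molecules at ωB97M-V/def2-TZVP//B3LYP-D3(BJ)/def2-SVP in the gas phase, and the low-mode count shows a 33.6 kcal/mol barrier in free energy (low modes after Grimme, 1 M) above the separated molecules at ωB97M-V/def2-TZVP//B3LYP-D3(BJ)/def2-SVP in the gas phase.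

Every count so far began at the separated molecules. Is that the right zero for two partners that can form a complex? Starting at that complex, the calculation has a 26.4 kcal/mol barrier in electronic energy above the complex of the two partners at ωB97M-V/def2-TZVP//B3LYP-D3(BJ)/def2-SVP in the gas phase. The free-energy count from the same minimum carries a 29.5 kcal/mol barrier in free energy (harmonic, 1 atm) above the complex of the two partners at ωB97M-V/def2-TZVP//B3LYP-D3(BJ)/def2-SVP in the gas phase.

Where does the step lead? The path ends with a reaction energy in electronic energy between the minima at the two ends of the path at ωB97M-V/def2-TZVP//B3LYP-D3(BJ)/def2-SVP in the gas phase that comes to -58.5 kcal/mol. The geometry method shows a reaction energy in electronic energy between the minima at the two ends of the path at B3LYP-D3(BJ)/def2-SVP in the gas phase that comes to -63.0 kcal/mol. The separated molecules give a reaction energy in electronic energy between the separate, relaxed molecules of the two sides at ωB97M-V/def2-TZVP//B3LYP-D3(BJ)/def2-SVP in the gas phase that comes to -61.3 kcal/mol. The blind forecast of -55.0 kcal/mol for the reaction energy in electronic energy between the separate, relaxed molecules of the two sides at ωB97M-V/def2-TZVP//B3LYP-D3(BJ)/def2-SVP in the gas phase was 6.3 kcal/mol too high.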